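`C[C:6]1(C)[CH:7]=[CH:8][CH:1]=[C:2](c2cccnc2)[S:5]1`

What sits at the bond that has to go? Two methyl groups stand on C6, the saturated ring carbon, and S5 joins C6 to C2, which carries the pyridyl ring. The two double bonds of the ring are C7-C8 and C1-C2. The step as drawn is `C[C:6]1(C)[CH:7]=[CH:8][CH:1]=[C:2](c2cccnc2)[S:5]1>>C[C:6](C)=[CH:7]/[CH:8]=[CH:1]\[C:2](c1cccnc1)=[S:5]`. As drawn, from left to right, this step is a six-electron ring opening of a 2H-thiopyran, in which the bond from sulfur to the saturated ring carbon breaks, to an open-chain thiocarbonyl compound with a cis middle double bond. Reading the two structures, S5-C6 breaks, S5-C2, C6-C7 and C8-C1 each rise to a double bond, and C7-C8 and C1-C2 each drop to a single bond.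

What could be said before any calculation? The forecaster reasoned that the two methyl groups would help, since C6 would end up in a trisubstituted alkene. It argued that the pyridyl ring would conjugate with the new thiocarbonyl and would ease the open form. A carbon-sulfur π bond should still be weak beside the single bond it replaces, and the step should therefore run clearly uphill. The forecaster reasoned that the bond to sulfur would have to stretch considerably before the new conjugation paid off, and that the uphill balance would push the saddle point higher.

How high is the saddle point, and counted from what? Unless the sentence names something else, read every energy as electronic energy at ωB97M-V/def2-TZVP on geometries from B3LYP-D3(BJ)/def2-SVP in the gas phase and every barrier as measured from the reactant at its lowest located minimum. The calculation gives a 32.1 kcal/mol barrier at ωB97M-V/def2-TZVP//B3LYP-D3(BJ)/def2-SVP in the gas phase, in electronic energy, above the reactant at its lowest located minimum. The blind forecast of 30.0 kcal/mol for the barrier in electronic energy above the reactant at its lowest located minimum at ωB97M-V/def2-TZVP//B3LYP-D3(BJ)/def2-SVP in the gas phase came out 2.1 kcal/mol too low.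

Is a bare electronic figure enough for a molecule that vibrates? The next count arrives at a 30.8 kcal/mol barrier at ωB97M-V/def2-TZVP//B3LYP-D3(BJ)/def2-SVP in the gas phase, in electronic energy with zero-point energy, above the reactant at its lowest located minimum. The enthalpy of activation is the difference in heat content between the saddle point and the reactant, with vibrational and thermal energy included. Here the step shows a 30.8 kcal/mol barrier at ωB97M-V/def2-TZVP//B3LYP-D3(BJ)/def2-SVP in the gas phase, in enthalpy, above the reactant at its lowest located minimum.

Free energy comes next, and it asks for two choices: how to treat the low modes, and which standard state to take. The plain choice yields a 30.5 kcal/mol barrier at ωB97M-V/def2-TZVP//B3LYP-D3(BJ)/def2-SVP in the gas phase, in free energy (harmonic, 1 atm), above the reactant at its lowest located minimum. Changing the treatment of the low modes yields a 30.5 kcal/mol barrier at ωB97M-V/def2-TZVP//B3LYP-D3(BJ)/def2-SVP in the gas phase, in free energy (low modes after Grimme, 1 atm), above the reactant at its lowest located minimum. Changing the standard state yields a 30.5 kcal/mol barrier at ωB97M-V/def2-TZVP//B3LYP-D3(BJ)/def2-SVP in the gas phase, in free energy (harmonic, 1 M), above the reactant at its lowest located minimum. Changing both yields a 30.5 kcal/mol barrier at ωB97M-V/def2-TZVP//B3LYP-D3(BJ)/def2-SVP in the gas phase, in free energy (low modes after Grimme, 1 M), above the reactant at its lowest located minimum.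

From where is all this counted? A path can begin at a minimum of its own. This path has a 32.1 kcal/mol barrier at ωB97M-V/def2-TZVP//B3LYP-D3(BJ)/def2-SVP in the gas phase, in electronic energy, above the minimum at the reactant end of the path.

Where does the step lead? The path ends with a 24.9 kcal/mol reaction energy at ωB97M-V/def2-TZVP//B3LYP-D3(BJ)/def2-SVP in the gas phase, in electronic energy, between the minima at the two ends of the path. The geometry method has a 19.1 kcal/mol reaction energy at B3LYP-D3(BJ)/def2-SVP in the gas phase, in electronic energy, between the minima at the two ends of the path. The pair has a 20.1 kcal/mol reaction energy at ωB97M-V/def2-TZVP//B3LYP-D3(BJ)/def2-SVP in the gas phase, in electronic energy, between the reactant and the product, each at its lowest located minimum. The blind forecast of 12.0 kcal/mol for the reaction energy in electronic energy between the reactant and the product, each at its lowest located minimum at ωB97M-V/def2-TZVP//B3LYP-D3(BJ)/def2-SVP in the gas phase came out 8.1 kcal/mol too low.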